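The bonds to make and break in `C=[CH:1]C.[H]/N=[CH:6]/[NH:9]O>>[H]/N=[CH:6]/[C:1](=C)C.O[NH2:9]` are these: C1-C6 forms, H1-N9 forms, C1-H1 breaks and N9-C6 breaks. A class here gathers steps in which the same bonds change; in this step a carbon-carbon bond forms, a hydrogen-nitrogen bond forms, a carbon-hydrogen bond breaks and a carbon-nitrogen bond breaks; its fellow members are steps that start from two molecules, from a public data set, recomputed here. Membership goes by the changing bonds and by which of them share an atom, not by what else the molecules bear; the largest member has 10 non-hydrogen atoms.

What are the two molecules? The first is propene, `C=[CH:1]C`: C1 carries a methylene group through a double bond, a methyl group and the hydrogen H1. The second, `[H]/N=[CH:6]/[NH:9]O`, is built around C6, which bears one hydrogen, a double bond to an imine nitrogen with its own hydrogen, and a single bond to N9. N9 bears one hydrogen and a hydroxyl group. Neither molecule holds a ring or a formal charge.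

Which atoms take part, and where do they start? C1 and H1 belong to propene, and C6 and N9 belong to the second molecule. At the saddle point these four reacting atoms form a ring of four atoms.

What is new in the products? The new carbon-carbon bond joins the alkene carbon C1 to the imine carbon C6 in `[H]/N=[CH:6]/[C:1](=C)C`, where C1 now bears C6, the methyl group and the methylene group. In the other product, `[NH2:9]O`, which is hydroxylamine, N9 now bears two hydrogens, the former H1 among them, and the hydroxyl group.

In this class two molecules meet at the saddle point; level, geometries and harmonic frequencies: B3LYP-D3(BJ)/def2-SVP; ideal gases, 298.15 K, 1 atm each; barriers count from the separated molecules. A free energy of activation holds more than the electronic barrier: the changes in zero-point energy and thermal enthalpy, and the entropy change times minus the temperature. This step's barrier goes from 71.8 kcal/mol in electronic energy to 81.4 kcal/mol in free energy: by +9.6 kcal/mol. Taken alone the entropy term amounts to +11.3 kcal/mol; joining two freely moving molecules into one unit at the saddle point trades translation and rotation for vibration. Over 130 counted steps of the class: a median correction of +9.7 kcal/mol, +8.3 kcal/mol to +11.2 kcal/mol for four in five; this step's correction lies inside that range. An estimate for a further step of the class: its electronic barrier and 9.7 kcal/mol on top, give or take 1.5 kcal/mol; at least four counted steps in five bear that out. Here: 71.8 kcal/mol plus 9.7 kcal/mol makes 81.5 kcal/mol, against 81.4 kcal/mol computed: 0.1 kcal/mol apart, inside the margin.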